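Class, look at this step before anyone says a word about it: `C[C@]12[C@@H](C(C)(CCC2)C)CC=C([C@@H]1C[c:1]1[cH:7][c:11]([O:12][C:13](C)(C)[CH:2]=[CH2:10])[cH:6][cH:9][c:8]1O)C>>C([C@@H]1[C@]2(C)[C@H](CC=C1C)C(C)(C)CCC2)[C:1]1[C@@H:7]([C:11](=[O:12])[CH:6]=[CH:9][C:8]=1O)[CH2:10][CH:2]=[C:13](C)C`

The forecaster thought of the ring before anything else: it reasoned that the benzene ring would be gone in the product, and that this would make the step costly. This is the Claisen rearrangement of an allyl aryl ether.

What can you read off the drawing? In the reactant the ring carries a hydroxyl group on C8 and an ether oxygen, O12, on C11. O12 is bonded to C13, and C13 carries two methyl groups and a vinyl group made of C2 and C10. C7 is a ring carbon with one hydrogen, and its ring neighbours are C11 and C1. C1 bears the methylene link to the bicyclic part of the molecule.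

Which bonds must change? C10-C7 forms and C13-O12 breaks. In the product O12-C11 becomes double, and so does C2-C13. C10-C2 turns into a single bond. Inside the ring of the product, C6-C9 and C8-C1 each rise to a double bond.

And the two methyl groups on C13? The forecaster reasoned that they would stabilise developing positive charge and radical character in the allyl fragment. It argued that they should also weaken C13-O12, and that this bond should be well stretched at the transition state. The forecaster judged that the barrier should fall below that of a simple allyl aryl ether.

What about C7? The forecaster assumed that the substituent on C1 would add a cost to the approach of C10, and it reasoned that this should keep C10-C7 long. The forecaster pictured a phenoxyl-like fragment held near a dimethylallyl fragment with both partial bonds long. The forecaster guessed one value for the barrier and one length for each of those two bonds.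

Now leave the forecast and open the calculation. Both geometries and energies come from OrbMol v2, a neural network potential. Keep one convention in mind from here on: gas-phase electronic energy is meant, counted from the minimum at the start of the path.

What does the step cost overall? The calculation gives an 8.8 kcal/mol reaction energy, between the two end minima. And how high is the saddle point? This step has a barrier of 34.4 kcal/mol. The blind forecast of 31.0 kcal/mol for the barrier turned out 3.4 kcal/mol too low. One initial conformer stands behind the barrier.

Now look inside the transition state, and you need one definition for that: the bond orders are Wiberg's, from GFN2-xTB. Take the two ring bonds at C7: the computed structure has a bond order of 1.19 for C11-C7 at the transition state and a bond order of 1.25 for C1-C7. Round the ring stand a bond order of 1.18 for C11-C6, a bond order of 1.60 for C6-C9 and a bond order of 1.47 for C8-C1. Out at the oxygen stands a bond order of 1.44 for O12-C11. In the allyl chain you find a bond order of 1.41 for C2-C13 and a bond order of 1.47 for C10-C2.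

What of the bond that breaks? The reactant has a C13-O12 length of 1.45 Å at the reactant end. For this bond the calculation then shows a bond order of 0.26 for C13-O12 at the saddle point and a C13-O12 distance of 2.13 Å in the transition state. The forecast of 2.40 Å for C13-O12 ended up 0.27 Å too long.

And the bond that forms? The product has C10-C7 of length 1.57 Å at the product end of the path. The saddle point carries a bond order of 0.35 for C10-C7 in the transition state and a C10-C7 distance of 2.15 Å in the transition structure. The guess of 2.45 Å for C10-C7 lay 0.30 Å too long. The potential approximates ωB97M-V/def2-TZVPD. To match DFT on steps of this kind, the energy of the saddle point was lowered by three tenths of a kcal/mol.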